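`c1ccc(O[C@H:5]([CH2:9][CH:7]=[CH2:1])[CH:2]=[CH2:3])cc1>>c1ccc(O/[CH:5]=[CH:2]/[CH2:3][CH2:1][CH:7]=[CH2:9])cc1`

`Cc1ccc([C@@H:5]([CH2:9][CH:7]=[CH2:1])[CH:2]=[CH2:3])cc1>>Cc1ccc(/[CH:5]=[CH:2]/[CH2:3][CH2:1][CH:7]=[CH2:9])cc1`

As drawn, from left to right, either reaction is a Cope rearrangement.

The phenoxy member and the 4-methylphenyl member share one reacting frame: an open chain of six carbons, running C1, C7, C9, C5, C2, C3, with a double bond at each end of it. C5 is the branch point of the molecule. It carries one hydrogen, a vinyl group made of C2 and C3, an allyl group made of C9, C7 and C1, and the group that differs. In both reactions a new bond C1-C3 forms between the two terminal methylene carbons, and C9-C5 breaks. C1-C7 drops to a single bond, and C2-C3 drops to a single bond. C7-C9 rises to a double bond, and C5-C2 rises to a double bond.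

The one change is the group on C5. In the phenoxy member an oxygen bearing a plain benzene ring is bonded to C5. In the 4-methylphenyl member a ring carbon is bonded to C5 directly, with a methyl group at the opposite corner of the ring. Either way the group stands on an atom that loses a bond. Each product is an open chain: the group on C5 and the C3 methylene lie trans across the C5-C2 double bond, C3 is bonded to the C1 methylene, and the chain ends in a vinyl group made of C7 and C9.

The energies in both media rest on the geometries optimised in the gas phase; which barrier is the lower is said only for gaps over 1.0 kcal/mol; both members' barriers are counted from the reactant at its lowest located minimum; the kind of energy and the level stay the same throughout: electronic energy, at B3LYP-D3(BJ)/def2-SVP.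

The barriers in the gas phase are 31.8 kcal/mol for the phenoxy member and 28.0 kcal/mol for the 4-methylphenyl member: the two lie 3.8 kcal/mol apart, and the 4-methylphenyl member has the lower barrier.

The phenoxy member comes to a barrier of 31.9 kcal/mol in a conductor-like polarizable continuum model of acetonitrile, the 4-methylphenyl member to one of 28.1 kcal/mol; the gap is 3.8 kcal/mol, and the lower barrier is the 4-methylphenyl member's.

With the change of medium the phenoxy member's barrier moves by +0.1 kcal/mol and the 4-methylphenyl member's by +0.1 kcal/mol: taken as the 4-methylphenyl member's barrier less the phenoxy member's, the gap is -3.8 kcal/mol before the change and after, the same to the tenth.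

Across 279 counted pairs of 226 reactions in this class, a barrier's move has a median size of 0.2 kcal/mol, a gap's move one of 0.3 kcal/mol, and eight of ten gaps move by no more than 0.6 kcal/mol; where the gap is called in the gas phase, in 170 pairs, the order holds in the conductor-like model of acetonitrile in 163, turns in none and is too close to call in 7; the class's count takes in this pair too.

With a further pair of the class in view, the gap in the gas phase stands for the gap in the conductor-like model of acetonitrile, give or take 0.6 kcal/mol in eight cases of ten; a barrier's own median move, 0.2 kcal/mol, does not exceed a gap's 0.3 kcal/mol; what is counted is what the change of medium does to a pair's gap, not the error of the continuum model.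

This pair's gap moves by 0.0 kcal/mol, within the allowance of 0.6 kcal/mol; and the order stands: the lower barrier is the 4-methylphenyl member's in the gas phase and in the conductor-like model of acetonitrile.

How often such an estimate holds was counted on some computed cases of the class; for further cases it may hold less often.

Outside that comparison, on the same geometries, the more reliable ωB97M-V/def2-TZVP gives gas-phase barriers of 39.0 kcal/mol for the phenoxy member and 35.6 kcal/mol for the 4-methylphenyl member.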